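Two bonds must break in `C[C:6]1=[C:9](C=O)[CH2:1][C:5](=O)[O:4][CH2:8]1>>C[C:6]([C:9](C=O)=[CH2:1])=[CH2:8].O=[C:5]=[O:4]`: C1-C5, which joins a ring methylene carbon to the carbonyl carbon, and C8-O4, which joins the other ring methylene carbon to the ring oxygen. No bond forms between atoms that are apart in the reactant. That reactant is a six-membered cyclic ester with one double bond in its ring. C6 and C9 carry that double bond, C1 stands between C9 and C5, O4 stands between C5 and C8, and C8 is bonded to C6. C6 bears a methyl group and C9 a formyl group; C5 carries the carbonyl oxygen beside O4, and C1 and C8 bear two hydrogens each. The reactant comes apart into two molecules, neither with a ring. C5 departs with O4 and the carbonyl oxygen as carbon dioxide, and O4-C5 rises to a double bond. In the diene, C1-C9 rises to a double bond, C6-C8 rises to a double bond, and C9-C6 drops to a single bond; C1 and C8 are now methylene ends. For this reaction's class there is a card (the numbers of one class's reactions, counted together), made from 45 reactions that we computed ourselves; as drawn, each is a retro-hetero-Diels-Alder loss of carbon dioxide from a 3,6-dihydro-2-pyranone to a diene; they all start from a 3,6-dihydro-2-pyranone with groups at positions 4 and 5, neither of them an aryl or hetaryl group; in all they have 9 to 12 non-hydrogen atoms. The level is ωB97M-V/def2-TZVP//B3LYP-D3(BJ)/def2-SVP in the gas phase, the energies are electronic, and a barrier counts from the minimum at the reactant end of the path. The card's barriers have a median of 45.3 kcal/mol; eight of ten lie between 36.4 kcal/mol and 50.5 kcal/mol. How far the median of the others carries as an estimate, the members show: left out in turn and given it, they are missed by 3.3 kcal/mol on the mean; for 58% of them it lies within two kcal/mol. Without this reaction in the count the card's median, its estimate, is 45.3 kcal/mol. This reaction's own calculation finds a barrier of 49.3 kcal/mol. Held against the range that eight in ten of the card's barriers fill, this barrier lies inside it. At 4.0 kcal/mol too low, the estimate's miss is larger than the card's mean error of 3.3 kcal/mol. At the saddle point, the card has C1-C5 between 1.69 Å and 1.80 Å in eight of ten reactions and estimates 1.75 Å; calculated: 1.77 Å; the card has C8-O4 between 2.14 Å and 2.22 Å in eight of ten reactions and estimates 2.18 Å; calculated: 2.19 Å.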